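Look at the drawing with me: `C/[C:6](C1OCCO1)=[S+:1]\[O-:8].FC(F)(F)[C:2]#[CH:7]>>C[C@@:6]1(C2OCCO2)[S:1][O:8][C:2](C(F)(F)F)=[CH:7]1`. C6 carries a methyl group and a 1,3-dioxolan-2-yl group, and it is double-bonded to S1, which in turn carries O8. In the partner, C2 bears the trifluoromethyl group and C7 bears a hydrogen. What is changed in the second member? Just the group on C6: `C/[C:6](=[S+:1]\[O-:8])c1ccc(Br)cc1` stands in place of `C/[C:6](=[S+:1]\[O-:8])C1OCCO1`, and the 1,3-dioxolan-2-yl group gives way to the 4-bromophenyl group. That group sits directly on an atom that takes on a new bond. Two bonds form, C6-C7 and O8-C2, and a ring of five atoms closes. C6-S1 drops to a single bond, and C2-C7 drops from a triple to a double bond.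

What would the change do to the barrier, judged from the structures alone? The forecaster reasoned that the 4-bromophenyl ring would be conjugated with the carbon-sulfur double bond and would stabilize the reactant. It reasoned that C6 would pyramidalize on the way to the saddle point and that the ring would have to twist away. It expected that stabilization to be forfeited. The forecaster reasoned that the saturated acetal carbon would have no such conjugation to lose. It judged that the pull of the two acetal oxygens would weigh less than the cost of twisting the ring. The forecaster concluded that the 1,3-dioxolan-2-yl member would have the lower barrier, and it guessed a definite size for the gap.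

Barriers are counted from the separated molecules; unless something else is named they are given in electronic energy, in the gas phase, at ωB97M-V/def2-TZVP//B3LYP-D3(BJ)/def2-SVP. The blind forecast that the 1,3-dioxolan-2-yl member would have the lower barrier does not hold: the barrier in electronic energy above the separated molecules at ωB97M-V/def2-TZVP//B3LYP-D3(BJ)/def2-SVP in the gas phase for the 4-bromophenyl member, 19.3 kcal/mol, is lower than that for the 1,3-dioxolan-2-yl member, 20.6 kcal/mol. As for the size of the gap, the blind forecast of 2.0 kcal/mol for the gap by which the 1,3-dioxolan-2-yl member would lie below the other, both barriers taken in electronic energy above the separated molecules at ωB97M-V/def2-TZVP//B3LYP-D3(BJ)/def2-SVP in the gas phase, came out 3.3 kcal/mol too large. Read member against member, the barrier in electronic energy above the separated molecules at ωB97M-V/def2-TZVP//B3LYP-D3(BJ)/def2-SVP in the gas phase of the 4-bromophenyl member lies 1.3 kcal/mol below that of the 1,3-dioxolan-2-yl member.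

Now you turn to the two transition states. The bond orders are of Wiberg's kind, in the IAO basis, at B3LYP-D3(BJ)/def2-SVP. How far has C6-C7 come, the new bond on the atom with the changed group, and how far O8-C2? The two members are about the same in the mean share of their change in bond order that the two forming bonds have made, the share of its change in bond order that C6-C7 has made and the share of its change in bond order that O8-C2 has made, all at the transition state. Where do the saddle points stand on the path? The transition state is early in both members. And how evenly do the bonds change? The synchronicity at the transition state of the 4-bromophenyl member, 0.95, is larger than that at the transition state of the 1,3-dioxolan-2-yl member, 0.89.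

Where does each step end? In the ring drawn as `C[C@]1(C2OCCO2)C=C(C(F)(F)F)OS1` for the first member and `C[C@@]1(c2ccc(Br)cc2)C=C(C(F)(F)F)OS1` for the second. The reaction energy in electronic energy between the separate, relaxed molecules of the two sides at ωB97M-V/def2-TZVP//B3LYP-D3(BJ)/def2-SVP in the gas phase for the 1,3-dioxolan-2-yl member, -56.9 kcal/mol, is lower than that for the 4-bromophenyl member, -51.9 kcal/mol.

Now set one more pair of barriers beside the first pair. The barrier in electronic energy above the separated molecules at B3LYP-D3(BJ)/def2-SVP in the gas phase for the 1,3-dioxolan-2-yl member, 10.7 kcal/mol, and that for the 4-bromophenyl member, 10.5 kcal/mol, are about the same.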